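`Fc1cccc([N:2]=[N+:1]=[N-:8])c1.C=CC(=O)[CH:7]=[CH2:4]`

Both reactions start from the same ketone, `C=CC(=O)[CH:7]=[CH2:4]`, and in both an azide adds across one of its carbon-carbon double bonds, C4-C7. The drawn product in each case holds a ring of five atoms, N2, N1, N8, C7 and C4, with the carbonyl group and the second vinyl group left in place on C7. For the 3-fluorophenyl member the whole change is drawn as `Fc1cccc([N:2]=[N+:1]=[N-:8])c1.C=CC(=O)[CH:7]=[CH2:4]>>C=CC(=O)[C@H:7]1[N:8]=[N:1][N:2](c2cccc(F)c2)[CH2:4]1`. Two bonds form in this step, N2-C4 and N8-C7.

One thing differs: the group on N2. One azide is `[N-:8]=[N+:1]=[N:2]c1cccc(F)c1`, with a 3-fluorophenyl group, and the other is `CC[N:2]=[N+:1]=[N-:8]`, with an ethyl group. The varied group stands directly on an atom that gains a bond in the step. Two questions are open. How high is the barrier with each group? And what does each transition state look like at N2 and at the other end of the azide, N8?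

The barrier comes first. Here the level is ωB97M-V/def2-TZVP//B3LYP-D3(BJ)/def2-SVP in the gas phase, energies are told in electronic energy and a barrier is measured from the separated molecules, save where something else is named. In the calculation, going from the ethyl member to the 3-fluorophenyl member raises the barrier in electronic energy above the separated molecules at ωB97M-V/def2-TZVP//B3LYP-D3(BJ)/def2-SVP in the gas phase by 3.1 kcal/mol, from 11.9 kcal/mol to 15.0 kcal/mol.

Now the transition state of each member. The varied group stands on N2. The next bond to ask about is N2-C4. How long is it in each member? In the optimised structures, N2-C4 at the transition state of the ethyl member, 1.99 Å, is shorter than that bond at the transition state of the 3-fluorophenyl member, 2.05 Å.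

Then comes N8-C7, the bond that forms at the other end of the azide. The calculation finds that N8-C7 at the transition state of the 3-fluorophenyl member, 2.25 Å, is shorter than that bond at the transition state of the ethyl member, 2.32 Å.

How do the two distances compare within each member? N8-C7 at the transition state of the ethyl member, 2.32 Å, is longer than N2-C4, 1.99 Å, and N8-C7 at the transition state of the 3-fluorophenyl member, 2.25 Å, is longer than N2-C4, 2.05 Å.

How far have the forming bonds come in bond order? The bond orders are of Wiberg's kind, in the IAO basis, at B3LYP-D3(BJ)/def2-SVP. The mean share of their change in bond order that the two forming bonds have made at the transition state of the ethyl member, 35%, and that at the transition state of the 3-fluorophenyl member, 35%, are about the same, and the transition state is early in both members.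

How evenly do the two bonds share the change? Here the calculation has it that the synchronicity at the transition state of the 3-fluorophenyl member, 0.88, is larger than that at the transition state of the ethyl member, 0.78.

Where does the step end? Computed for the ring products, the reaction energy in electronic energy between the separate, relaxed molecules of the two sides at ωB97M-V/def2-TZVP//B3LYP-D3(BJ)/def2-SVP in the gas phase for the ethyl member, -30.7 kcal/mol, and that for the 3-fluorophenyl member, -31.0 kcal/mol, are about the same.

A second method also enters the calculation, and with it the barrier in electronic energy above the separated molecules at B3LYP-D3(BJ)/def2-SVP in the gas phase for the ethyl member, 6.0 kcal/mol, is lower than that for the 3-fluorophenyl member, 9.2 kcal/mol.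

And the N8-C7 distance at the transition state, how does it go with the barrier?

In this pair the lower barrier in electronic energy above the separated molecules at ωB97M-V/def2-TZVP//B3LYP-D3(BJ)/def2-SVP in the gas phase goes with the longer N8-C7 distance at the transition state.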